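Let us put the drawn structures on the board: `c1cc(c(OC)cc1)/[CH:8]=[CH:3]/[C:5](=O)c1c(C)c(C(=O)c2ccccc2)n2cccc2c1.C(C(=O)OC)[S-:6]>>[O-]/[C:5](c1cc2cccn2c(c1C)C(=O)c1ccccc1)=[CH:3]/[C@@H:8]([S:6]CC(=O)OC)c1c(cccc1)OC`. On the left, S6 carries the negative charge and is bonded to a methylene carbon, which is joined to a methyl ester group. In the substrate, C8 and C3 share a double bond. C8 carries an ortho-methoxyphenyl ring, and C3 is bonded to the carbonyl carbon C5. The other side of that ketone is a fused ring system: a six-membered ring and a five-membered ring sharing a nitrogen, with a methyl group and a benzoyl group on the six-membered ring. On the right, the new C8-S6 bond forms, C8-C3 drops to a single bond, C3-C5 becomes double, and the oxygen on C5 ends singly bonded and carries the negative charge.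

In kind, the step is a conjugate addition of a thiolate to an unsaturated carbonyl compound.

The forecaster was shown the drawings, the changing bonds, the method and what was asked, but no number. The forecaster reasoned that a soft thiolate meeting a large, polarisable acceptor should add easily in the gas phase. It also expected the negative charge to spread over an extended enolate. The forecaster argued that several features should push the barrier up all the same. The forecaster thought the anion's contacts with its partner should be partly lost as sulfur commits to C8. It reasoned that the ortho-methoxyphenyl ring should donate into the enone and lower its electrophilicity. It also reasoned that the ester group should stabilise the thiolate and keep the addition from being strongly downhill. The forecaster expected C8-S6 in the transition state to stand beyond a finished sulfur-carbon single bond, since additions of anionic sulfur should have long transition states.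

We turn now to the calculation. The source of energies and structures is a neural network potential, OrbMol v2. The potential aims to copy ωB97M-V/def2-TZVPD. Energies and geometries both include a correction from a small network taught on related steps at the potential's target DFT level. For our board, gas-phase electronic energy is meant, measured from the partners' complex. First we write down an energy change of -1.0 kcal/mol between the minima at either end. Next comes a 2.7 kcal/mol barrier. The blind forecast of 7.0 kcal/mol for the barrier lay 4.3 kcal/mol too high. The barrier is counted from a single conformer and arrangement of the partners, and a lower one is not ruled out.

What about the bonds we marked? Here, GFN2-xTB yielded the Wiberg bond orders and the charges. On the board we write C8-S6 with a bond order of 0.35 in the transition structure, C8-C3 with a bond order of 1.45 and C3-C5 with a bond order of 1.25. Turning to the two partners, the substrate has taken up electron density at the transition state, and the thioglycolate thiolate has given up electron density at the transition state. For the new bond we note C8-S6 at 1.92 Å at the end of the path. Beside it we set a C8-S6 distance of 2.41 Å at the saddle point. The forecast of 2.40 Å for C8-S6 was 0.01 Å too short. In one direction, forward or back, the barrier is near the error of the method. The saddle point lies below the separated partners.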